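`O=[C:4]=[CH:2]/[CH:7]=[C:3](/C1CCCC1)[CH:5]=[CH2:6]`

C4 is the carbon of a ketene unit: it holds the oxygen by a double bond and C2 by a second double bond. C2 carries one hydrogen and is joined by a single bond to C7, which carries one hydrogen and is doubly bonded to C3. C3 bears the cyclopentyl group, the one substituent on the chain, and is joined by a single bond to C5. C5 is doubly bonded to C6, a methylene end with two hydrogens. The cyclopentyl group stands two bonds away from C6 and three from C4.

The reaction as drawn is `O=[C:4]=[CH:2]/[CH:7]=[C:3](/C1CCCC1)[CH:5]=[CH2:6]>>O=[C:4]1[CH2:6][CH:5]=[C:3](C2CCCC2)[CH:7]=[CH:2]1`. As drawn, from left to right, this step is a six-electron ring closure of a dienylketene to a cyclohexa-2,4-dienone. The product holds a six-membered ring with a ketone carbonyl, and the cyclopentyl group stays on it. Both species are neutral, and no hydrogen changes its carbon. C4-C6 forms, and it is the one new bond; no bond breaks. C4-C2, C7-C3 and C5-C6 each drop to a single bond, while C2-C7 and C3-C5 each rise to a double bond. The carbon-oxygen double bond stands on both sides. The drawing leaves open how high the path climbs and where on it the transition state stands.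

The level is B3LYP-D3(BJ)/def2-SVP in the gas phase and the energies are given in electronic energy, unless something else is named; a barrier is counted from the minimum at the reactant end of the path. The bond orders are of Wiberg's kind, in the IAO basis. The bond to look at along the path is C4-C6, between the two termini of the chain. In the calculation, 4% into the stretch of the path in which the bonds change, the electronic energy at B3LYP-D3(BJ)/def2-SVP in the gas phase stands at 3.1 kcal/mol above the minimum at the reactant end of the path; C4-C6 is 2.55 Å long (bond order 0.08). Where does the transition state lie? The transition state lies at 39% of the stretch of the path in which the bonds change. Judged by how far the bond changes have come, the transition state is early. How high is the barrier there? The calculation gives a barrier in electronic energy above the minimum at the reactant end of the path at B3LYP-D3(BJ)/def2-SVP in the gas phase that comes to 7.0 kcal/mol. Beside it stands a barrier in electronic energy above the minimum at the reactant end of the path at ωB97M-V/def2-TZVP//B3LYP-D3(BJ)/def2-SVP in the gas phase that comes to 10.8 kcal/mol. How many stages does the path have? The path runs in one stage. C4 and C6 are again the atoms to look at. On the computed path, 49% into the stretch of the path in which the bonds change, the electronic energy at B3LYP-D3(BJ)/def2-SVP in the gas phase stands at 6.2 kcal/mol above the minimum at the reactant end of the path; C4-C6 is 2.10 Å long (bond order 0.41). The point at 49% of that stretch is not the path's end: its energy stands 36.2 kcal/mol above the minimum at the product end of the path. The step has a reaction energy in electronic energy between the minima at the two ends of the path at B3LYP-D3(BJ)/def2-SVP in the gas phase that comes to -30.0 kcal/mol.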